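The bonds to be made and broken are named by the atom labels of the drawn reaction, `C1CO[B:3]([CH2:5][CH:1]=[CH2:2])O1.CC[CH:4]=[O:8]>>CC[C@H:4]([CH2:2][CH:1]=[CH2:5])[O:8][B:3]1OCCO1`. As drawn, from left to right, this step is an allylboration of an aldehyde. Two bonds form, C2-C4 and B3-O8, and one breaks, C5-B3. The boron partner is a cyclic boronic ester: B3 lies in a five-membered ring with two oxygen atoms and an ethylene bridge, and its third bond goes to C5 of an allyl group, the chain C5, C1, C2 with C2 as the terminal methylene carbon. The other partner is propanal, in which C4 carries a hydrogen atom and an ethyl group and is doubly bonded to O8. Within the allyl chain, C2-C1 drops to a single bond and C1-C5 rises to a double bond, and C5 becomes the terminal methylene carbon of the product. O8-C4 drops to a single bond. In the product, B3 carries three oxygen atoms, and C4 carries a hydrogen atom, the ethyl group, O8 and C2, four different groups, drawn with one defined configuration. Each barrier stands above the separated molecules; the barriers told here are electronic energies, all at B3LYP-D3(BJ)/def2-SVP; no structure was relaxed in a solvent model: each such model acts on the gas-phase geometries as they are. The transition state computed for this step is a boat. For this step a barrier of 6.6 kcal/mol in the gas phase stands beside one of 7.3 kcal/mol in a conductor-like polarizable continuum model of toluene, and the shift is +0.7 kcal/mol. Across the 56 steps counted in this class, the median of the shifts is +0.7 kcal/mol, and +0.4 kcal/mol to +1.3 kcal/mol is the span of eight in ten; this step, itself counted, lies within that span. For a further step that belongs to this class, the barrier in the gas phase plus 0.7 kcal/mol serves as the estimate of the one in the conductor-like model of toluene, in most cases within 0.6 kcal/mol, the span's greatest distance from the median; the margin is on the shift alone, not on how true the continuum model is; at 0.6 kcal/mol the margin is over half of the median's 0.7 kcal/mol: the rule says which way the barrier shifts rather than how far. For the step at hand, 6.6 kcal/mol plus 0.7 kcal/mol gives 7.3 kcal/mol, the very value computed in the conductor-like model of toluene, to the tenth; had nothing been added, 0.7 kcal/mol would lie between the two.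

How often such an estimate holds was counted on some computed cases of the class; for further cases it may hold less often.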